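The bonds to be made and broken can be read from the labels of `CC[C:7]1=[CH:4][CH2:8]O[CH2:5]1>>CC[c:7]1[cH:4][cH:8]o[cH:5]1.[H][H]`. The step drawn here, read from left to right, is a loss of dihydrogen from a five-membered ring (a 1,4-elimination across the ring). One bond is made, H8-H5, and two bonds are broken, H8-C8 and C5-H5. The reactant `CC[C:7]1=[CH:4][CH2:8]O[CH2:5]1` is a dihydrofuran that carries an ethyl group. Its five-membered ring holds four carbon atoms and one oxygen atom, and the one double bond of the ring is C4-C7. The oxygen atom, which has no label, is bonded to C8 and to C5. Each of these two ring carbons is saturated and bears two hydrogen atoms: H8 is one of the pair on C8, and H5 is one of the pair on C5. The two hydrogen atoms that are lost therefore stand on different carbons, both of them neighbours of the oxygen atom. C4 bears one hydrogen atom and is bonded to C8. C7 bears no hydrogen atom; it carries the ethyl group and is bonded to C5. The two carbon-oxygen bonds and the bond from C7 to the ethyl group are single bonds on both sides of the equation, and no atom on either side has a formal charge. In the ring, C8-C4 rises to a double bond, C7-C5 rises to a double bond, and C4-C7 drops to a single bond. The products are dihydrogen, `[H][H]`, and the ethylfuran `CC[c:7]1[cH:4][cH:8]o[cH:5]1`, in which C8 and C5 each bear one hydrogen atom. B3LYP-D3(BJ)/def2-SVP for energies, geometries and harmonic frequencies alike, an ideal gas at 298.15 K and 1 atm; in this class one molecule passes through the saddle point, and barriers count from the reactant at its lowest located minimum. Added here are the changes in zero-point energy and thermal enthalpy and the entropy term, which is minus the temperature times the change in entropy. This reaction's barrier: 51.8 kcal/mol in electronic energy, 47.7 kcal/mol in free energy; the correction is -4.1 kcal/mol. In the 159 reactions counted for this class the median correction is -4.1 kcal/mol, four in five from -4.8 kcal/mol to -3.7 kcal/mol; here it lies inside that range. A margin of 0.7 kcal/mol around the electronic barrier less 4.1 kcal/mol took in at least four in five of these reactions: keep it for a further reaction. 51.8 kcal/mol less 4.1 kcal/mol leaves 47.7 kcal/mol; computed: 47.7 kcal/mol; the gap, 0.0 kcal/mol, lies inside the margin.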